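Student: How high is the barrier for `C/[N:5]=[CH:3]/[O:4][c:7]1ccc(-c2ccoc2)cn1>>C[N:5]([CH:3]=[O:4])[c:7]1ccc(-c2ccoc2)cn1`, and what does its transition state look like?

Tutor: The forecaster thought that the pyridine ring would move from O4 over to N5 within the one molecule. Before following that idea any further, let us read the drawing together. In the reactant, C7 belongs to the pyridine ring and is bonded to the ring nitrogen. C7 also carries O4, O4 is joined to C3, and C3 is double-bonded to N5, which bears the methyl group. In the product, N5 is bonded to C7, to C3 and to the methyl group, and C3 is double-bonded to O4. So C7-N5 forms and C7-O4 breaks in the same step, while C3-N5 drops to a single bond and O4-C3 rises to a double bond. The furan ring stays attached to the pyridine ring on both sides of the arrow.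

As drawn, from left to right, this step is a Chapman rearrangement.

Now back to the forecaster's reasoning. The forecaster reasoned that the lone pair on N5 would attack C7 while the bond to O4 gave way. It reasoned that the ring nitrogen next to C7 should take up the negative charge building on the ring, and that this should help far more than a plain phenyl ring could. The forecaster judged that the remote furan ring should matter little. The forecaster expected the tight ring of N5, C3, O4 and C7 to push the other way. The forecaster weighed these influences against each other and guessed a figure for the barrier.

The same tight ring shaped the guess on geometry. The forecaster reasoned that both partial bonds should be long and similar, with C7-O4 slightly the shorter of the two. It also reasoned that an amide should be much more stable than the imidate, so the transition state should not be late. The forecaster concluded that the transition state would be central.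

Now let us turn to the calculation, and take one question at a time. The setting, unless another is named: enthalpy, ωB97M-V/def2-TZVP//B3LYP-D3(BJ)/def2-SVP, the gas phase, with a barrier measured from the reactant at its lowest located minimum. Between the two ends of the path lies a saddle point with a single imaginary frequency of 570i cm-1. The height of that saddle point comes out as a 38.1 kcal/mol barrier above the reactant at its lowest located minimum, in enthalpy at ωB97M-V/def2-TZVP//B3LYP-D3(BJ)/def2-SVP in the gas phase. The blind forecast of 31.0 kcal/mol for the barrier in enthalpy above the reactant at its lowest located minimum at ωB97M-V/def2-TZVP//B3LYP-D3(BJ)/def2-SVP in the gas phase lies 7.1 kcal/mol under the calculated value. Beyond it comes a reaction energy that comes to -21.5 kcal/mol between the reactant and the product, each at its lowest located minimum, in enthalpy at ωB97M-V/def2-TZVP//B3LYP-D3(BJ)/def2-SVP in the gas phase.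

Next, the geometry, starting with the bond that breaks. The optimised reactant has C7-O4 measuring 1.38 Å at the reactant end of the path. The saddle point then has C7-O4 measuring 1.72 Å at the transition state. The forecast of 1.92 Å for C7-O4 is 0.20 Å longer than the calculated value. Now for the bond that forms, which the saddle point has as C7-N5 measuring 1.84 Å. The forecast of 1.98 Å for C7-N5 is 0.14 Å longer than the calculated value and counts as a hit. The same bond appears in the product as C7-N5 measuring 1.41 Å at the product end of the path. Motion across the saddle point involves both of these bonds, and of the stretching of the two forming and breaking bonds in the imaginary mode, C7-O4 makes up 57%.

Lengths are only part of the answer, so let us look at the electrons as well. Bond orders are Wiberg bond orders in the IAO basis and charges are IAO charges, at B3LYP-D3(BJ)/def2-SVP. Take O4 and N5 for the charges. The reactant has -0.32 e on O4 at the reactant end of the path and -0.31 e on N5. The saddle point has -0.39 e on O4 at the transition state and -0.23 e on N5.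

Along the path the bonds change in one stage, and along the path C7-N5 and C7-O4 change together. The two bonds that only change their order stand at O4-C3 with a bond order of 1.31 at the transition state and C3-N5 with a bond order of 1.60. The pair that is drawn as forming and breaking stands at C7-N5 with a bond order of 0.49 and C7-O4 with a bond order of 0.54.

Finally, how far along is the step at this point? C7-N5 has covered 45% of the way to its product bond order, and C7-O4 has covered 44% of the way to its product bond order. The two forming and breaking bonds have made 45% of their change in bond order on average. The blind forecast that the transition state would be central holds: the saddle point is central.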